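`C=[C:7]([N:4]=[C:3](O)O)[C:2](C)=O`

Two hydroxyl groups sit on C3 and an acetyl group sits on C7 in the step `C=[C:7]([N:4]=[C:3](O)O)[C:2](C)=O>>C=[C:7]=[N:4][C:3](O)(O)[C:2](C)=O`. A class here gathers steps in which the same bonds change; in this step a carbon-carbon bond forms, a carbon-carbon bond breaks, a carbon-nitrogen single bond becomes a double bond and a carbon-nitrogen double bond becomes a single bond; its fellow members are steps that start from one molecule, from two public data sets, recomputed here. The class takes in which changing bonds share an atom and leaves out all else in a structure; in size the members go up to 10 non-hydrogen atoms. The reactant is an open chain whose backbone runs from the methylene end through C7 and N4 to C3. C7 is an alkene carbon with three neighbours: it carries a double bond to the methylene carbon, a single bond to N4 and a single bond to C2. N4 has two neighbours, C7 by a single bond and C3 by a double bond, and it bears no hydrogen. C3 carries the two hydroxyl groups beside its double bond to N4. C2 is the carbonyl carbon of the acetyl group, with a methyl group and a doubly bonded oxygen beside its bond to C7. The atoms C2, C7, N4 and C3 are linked in that order, and the two ends of this chain, C2 and C3, are the atoms that become bonded. The acetyl group shifts from C7 to C3 across N4: C2-C7 breaks, C3-C2 forms, C7-N4 rises to a double bond and C3-N4 drops to a single bond. At the saddle point C2, C3, N4 and C7 form a ring of four atoms. In the product C3 is a saturated carbon with four single bonds, and C7 carries two double bonds, one to the methylene carbon and one to N4. In this class one molecule passes through the saddle point; its barriers here are measured from the minimum at the reactant end of the path, at B3LYP-D3(BJ)/def2-SVP, on that level's own geometries and harmonic frequencies, the gas ideal at 1 atm, 298.15 K. To the electronic barrier are added the changes in zero-point energy and thermal enthalpy and the entropy term, which is minus the temperature times the change in entropy. This step's barrier: 92.5 kcal/mol in electronic energy, 90.1 kcal/mol in free energy; the correction is -2.4 kcal/mol. Over 139 counted steps of the class: a median correction of -2.2 kcal/mol, -4.0 kcal/mol to -0.6 kcal/mol for four in five; this step's correction lies inside that range. With only the electronic barrier of a further step in hand: take off 2.2 kcal/mol, keep 1.8 kcal/mol as margin; at least four of five counted steps lay inside. The rule's answer for this step is 90.3 kcal/mol, the calculated barrier 90.1 kcal/mol; they part by 0.2 kcal/mol: inside the margin.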